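Start with the bonds that have to be made and broken, labelled on the reaction as drawn: `[N-:2]=[N+:3]=[O:5].C[Si](C)(C)CC[C:9]#[CH:4]>>C[Si](C)(C)CC[c:9]1[o:5][n:3][n:2][cH:4]1`. The step drawn here, read from left to right, is a 1,3-dipolar cycloaddition of nitrous oxide to an alkyne. Which bonds are new on the product side? Two bonds form, O5-C9 and N2-C4. Which are gone? No atom parts from a neighbour here. O5-N3, a double bond in nitrous oxide, drops to a single bond in the ring, and C9-C4, the triple bond of the alkyne, is a ring bond in the product. What do you have on the left? Nitrous oxide is a chain of three atoms, N2, N3 and O5, with N3 in the middle; N2 carries the formal negative charge, N3 the formal positive charge, and O5 has none. The alkyne is terminal: C4 is its end carbon and bears one hydrogen. And C9? It bears a chain of two methylene units ending at a silicon atom with three methyl groups. What do you have on the right? A neutral ring of five atoms: one oxygen, two nitrogens, two carbons. In ring order they are C9, O5, N3, N2 and C4. The comparison is of electronic energies in the gas phase; each reaction energy is taken between the separate, relaxed molecules of the two sides; both levels are run on one set of geometries, from B3LYP-D3(BJ)/def2-SVP. At B3LYP/def2-SVP this step's reaction energy is -41.9 kcal/mol; at B3LYP-D3(BJ)/def2-SVP it is -48.1 kcal/mol; the shift is -6.2 kcal/mol. Over 119 counted steps of this class, the same change of level shifts the reaction energy by -4.3 kcal/mol in the median, by -6.0 kcal/mol to -3.9 kcal/mol in eight of ten; this step is among those counted and lies under that span. For a further step in this class, take 4.3 kcal/mol off its reaction energy at B3LYP/def2-SVP to estimate the one at B3LYP-D3(BJ)/def2-SVP, allowing 1.7 kcal/mol, as far as that span reaches from the median; that margin is on the change of level alone. This step by the rule: -41.9 kcal/mol less 4.3 kcal/mol comes to -46.2 kcal/mol; at B3LYP-D3(BJ)/def2-SVP the calculation gives -48.1 kcal/mol; the difference, 1.9 kcal/mol, is outside the margin; the rule aside, 6.2 kcal/mol separates the value at B3LYP/def2-SVP from the value at B3LYP-D3(BJ)/def2-SVP.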